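`CO[C@H:3]1[CH2:2][C:6](C(F)(F)F)=[N:8]1`

Which bonds among C2, C3, C6 and N8 have to be made and broken in `CO[C@H:3]1[CH2:2][C:6](C(F)(F)F)=[N:8]1>>CO/[CH:3]=[N:8]/[C:6](C(F)(F)F)=[CH2:2]`, and what does the calculation find for the barrier of this step?

As drawn, from left to right, this step is a four-electron ring opening of a 1-azetine.

The reactant `CO[C@H:3]1[CH2:2][C:6](C(F)(F)F)=[N:8]1` is a four-membered ring of three carbon atoms and one nitrogen atom. Read round the ring, C3 is joined to C2, C2 to C6, C6 to N8, and N8 to C3. The one double bond of the ring is C6-N8. C3 is a saturated ring carbon that bears the methoxy group and one hydrogen, and it is the one stereocentre of the molecule, drawn with a defined configuration. C2 is a methylene group between C3 and C6. C6 bears the trifluoromethyl group. N8 carries no substituent, and its two bonds both lie in the ring.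

One bond has to break: C2-C3, the ring bond between the methylene carbon and the carbon with the methoxy group. Losing it opens the ring. Three further bonds change their order, each between the same two atoms as before. C2-C6 rises to a double bond. N8-C3 rises to a double bond. C6-N8 drops to a single bond. No bond forms between atoms that were apart in the reactant, and the methoxy and trifluoromethyl groups stay on their carbons.

The product `[CH2:2]=[C:6](/[N:8]=[CH:3]/OC)C(F)(F)F` is an open chain with its two new double bonds on either side of N8. C2 is now a terminal methylene end, and C3 is a doubly bonded carbon with the methoxy group and one hydrogen.

B3LYP-D3(BJ)/def2-SVP, gas phase, for energies, geometries and harmonic frequencies alike; in this class one molecule passes through the saddle point, and both barriers count from the reactant at its lowest located minimum.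

Zero-point energy is what a molecule's vibrations keep at absolute zero; a barrier takes in its change from starting point to saddle point.

This reaction's barrier: 21.5 kcal/mol in electronic energy, 20.0 kcal/mol with zero-point energy; the correction is -1.5 kcal/mol.

Over 329 counted reactions of the class: a median of -1.8 kcal/mol, -2.1 kcal/mol to -1.5 kcal/mol for four in five.

Taking 1.8 kcal/mol off the electronic barrier of each of these reactions gave the one with zero-point energy to within 0.3 kcal/mol in at least four cases in five: the margin to keep.

For this reaction the median correction gives 19.7 kcal/mol, the computed barrier 20.0 kcal/mol: a gap of 0.3 kcal/mol, inside the margin.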